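`CCC(C)(C)[CH:9]=[O+:3][BH3-:7]`

Let us start at the board with the reacting atoms, and you tell me what you see on each one. C9 carries one hydrogen of its own, and next to it stands a carbon that bears two methyl groups and an ethyl group. C9 is doubly bonded to O3, and O3 has a formal positive charge. O3 is also bonded to B7, which has a formal negative charge and holds three hydrogens, one of them named H7. Here is the whole step as drawn: `CCC(C)(C)[CH:9]=[O+:3][BH3-:7]>>CCC(C)(C)[CH2:9][O:3][BH2:7]`.

The step drawn here, read from left to right, is a hydride shift from boron to carbon in the Lewis adduct of a borane and a carbonyl compound.

What must change? Count the hydrogens for yourself. B7 has three on the left and two on the right, while C9 has one on the left and two on the right. H7 is the one that moves, so H7-C9 forms and B7-H7 breaks. One bond forms and one breaks. C9-O3 drops to a single bond, and the formal charges on O3 and B7 are gone on the right. What stays? O3 keeps the same two neighbours, C9 and B7, and the carbon with its two methyl groups and its ethyl group is drawn alike on both sides. Each side is a single molecule.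

Two conventions now, for all that comes. The level is B3LYP-D3(BJ)/def2-SVP in the gas phase and the energies are given in electronic energy, unless something else is named; a barrier is counted from the minimum at the reactant end of the path. Charges are IAO charges and bond orders are Wiberg bond orders in the IAO basis.

Where does the transition state lie? The transition state is reached at 4% of the stretch of the path in which the bonds change. Keep your eye on H7 and its neighbours C9 and B7 along the calculated path: 4% into the stretch of the path in which the bonds change, the electronic energy at B3LYP-D3(BJ)/def2-SVP in the gas phase stands at 15.4 kcal/mol above the minimum at the reactant end of the path; H7-C9 is 2.09 Å long (bond order 0.06), B7-H7 is 1.24 Å long (0.88).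

How high is the climb? The calculated path has a 15.4 kcal/mol barrier above the minimum at the reactant end of the path, in electronic energy at B3LYP-D3(BJ)/def2-SVP in the gas phase. Beside it stands a 13.9 kcal/mol barrier above the minimum at the reactant end of the path, in electronic energy at ωB97M-V/def2-TZVP//B3LYP-D3(BJ)/def2-SVP in the gas phase.

Is this transition state early or late? Early or late is judged here by the bond orders: on average the two forming and breaking bonds have come 7% of their way at the transition state (early under 40%, late over 60%), which makes it early; the place on the way, in per cent of the stretch, is a second measure. Along the path the bonds change in one stage.

Now go back to H7-C9 and B7-H7, at another point of the calculated path: 76% into the stretch of the path in which the bonds change, the electronic energy at B3LYP-D3(BJ)/def2-SVP in the gas phase stands at 9.6 kcal/mol below the minimum at the reactant end of the path; H7-C9 is 1.13 Å long (bond order 0.81), B7-H7 is 1.78 Å long (0.10).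

The path goes on beyond the point at 76% of that stretch: the energy there is still 26.0 kcal/mol above the minimum at the product end of the path. The calculation gives a reaction energy of -35.6 kcal/mol between the minima at the two ends of the path, in electronic energy at B3LYP-D3(BJ)/def2-SVP in the gas phase.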